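What do the four paths have in common? All of them start from the same two molecules, the diene `COC/[CH:1]=[CH:8]/[CH:6]=[CH2:3]` and the aldehyde `c1coc([CH:9]=[O:2])n1`. One of the four, as drawn, is `COC/[CH:1]=[CH:8]/[CH:6]=[CH2:3].c1coc([CH:9]=[O:2])n1>>COC[C@H:1]1[CH:8]=[CH:6][CH2:3][O:2][C@@H:9]1c1ncco1`. C1 carries the methoxymethyl group, C3 is the methylene end of the diene, and the carbonyl carbon C9 stands on the oxazole ring. Two bonds form on each path, and a ring closes from C1, C8, C6, C3, O2 and C9, six atoms in all. In the same step C9-O2 drops to a single bond, C1-C8 and C6-C3 drop to single bonds, and C8-C6 rises to a double bond.

In what do the paths differ? The ortho paths join C1 to C9 and C3 to O2, while the meta paths join C3 to C9 and C1 to O2. Each pairing comes under two names, exo and endo. Exo ortho leads to `COC[C@H]1C=CCO[C@@H]1c1ncco1`, exo meta to `COC[C@@H]1C=CC[C@@H](c2ncco2)O1`, endo meta to `COC[C@H]1C=CC[C@@H](c2ncco2)O1` and endo ortho to `COC[C@@H]1C=CCO[C@@H]1c1ncco1`. Three things are open. How long are the new bonds at each transition state, how high is each barrier, and what varies from one path to another besides?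

Start with the geometry, and with the terms for it: the charges are IAO charges and the bond orders are of Wiberg's kind, in the IAO basis, at B3LYP-D3(BJ)/def2-SVP. At each transition state the reacting atoms form a ring of six atoms. On the exo side the optimised structures have lengths of 2.14 Å for C1-C9 and 1.93 Å for C3-O2 at the transition state of the exo ortho path, then lengths of 2.14 Å for C3-C9 and 1.99 Å for C1-O2 at the transition state of the exo meta path. On the endo side come lengths of 2.04 Å for C3-C9 and 2.03 Å for C1-O2 at the transition state of the endo meta path and lengths of 2.15 Å for C1-C9 and 1.92 Å for C3-O2 at the transition state of the endo ortho path.

Lengths alone leave a question open: how far has each pair of bonds come? At the transition state of the exo ortho path, C3-O2 and C1-C9 are about equally far along, and at the transition state of the exo meta path, C3-C9 and C1-O2 are about equally far along. Likewise, C3-O2 and C1-C9 are about equally far along at the transition state of the endo ortho path. And where do these structures stand on the way from one side to the other? The transition state is central in all four paths.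

How high are the barriers, then? Energies need a convention: unless something else is named, an energy here is an electronic energy at ωB97M-V/def2-TZVP on geometries from B3LYP-D3(BJ)/def2-SVP in the gas phase and a barrier is counted from the separated molecules. For the four paths, in rising order of the barrier in electronic energy above the separated molecules at ωB97M-V/def2-TZVP//B3LYP-D3(BJ)/def2-SVP in the gas phase: the endo meta path, 17.6 kcal/mol; the endo ortho path, 20.6 kcal/mol, and the exo meta path, 20.9 kcal/mol, about the same; the exo ortho path, 22.8 kcal/mol. Now the two endo paths side by side. The endo meta path is favoured over the endo ortho path, of the paths computed, and the barrier in electronic energy above the separated molecules at ωB97M-V/def2-TZVP//B3LYP-D3(BJ)/def2-SVP in the gas phase of the endo ortho path lies 3.0 kcal/mol above that of the endo meta path. Within the meta pair, the barrier in electronic energy above the separated molecules at ωB97M-V/def2-TZVP//B3LYP-D3(BJ)/def2-SVP in the gas phase of the endo meta path lies 3.3 kcal/mol below that of the exo meta path.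

What else differs at these transition states? Take O2, the atom that every path bonds to the diene. In rising order of the charge on O2 at the transition state: the endo meta path, -0.46 e; the exo meta path, -0.43 e, and the endo ortho path, -0.41 e, and the exo ortho path, -0.41 e, about the same. And the two ends of the diene, C1 and C3? One endo structure has C1 with a charge of -0.14 e at the transition state of the endo ortho path beside C3 with a charge of -0.11 e. The other has C3 with a charge of -0.28 e at the transition state of the endo meta path beside C1 with a charge of 0.01 e.

Now the product side. In rising order of the reaction energy in electronic energy between the separate, relaxed molecules of the two sides at ωB97M-V/def2-TZVP//B3LYP-D3(BJ)/def2-SVP in the gas phase: the exo meta path, -29.8 kcal/mol, and the endo meta path, -29.3 kcal/mol, about the same; the exo ortho path, -28.1 kcal/mol, and the endo ortho path, -27.4 kcal/mol, about the same. Does the reaction energy go along with the barrier here? Among the four paths, in every pair that differs in both, the lower barrier in electronic energy above the separated molecules at ωB97M-V/def2-TZVP//B3LYP-D3(BJ)/def2-SVP in the gas phase goes with the lower reaction energy between the separate, relaxed molecules of the two sides; in two further pairs the barrier differs though the reaction energy does not.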